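`[CH2:3]=[N+:7]=[N-:2].O=[N+]([O-])c1ccc([C:1]#[CH:8])cc1`

The one thing that differs between these two reactions is the group on C1: 4-nitrophenyl in `C#Cc1ccc([N+](=O)[O-])cc1`, (trimethylsilyl)methyl in `C#CC[Si](C)(C)C`. The partner, `C=[N+]=[N-]`, is the same in both. You draw the 4-nitrophenyl member as `[CH2:3]=[N+:7]=[N-:2].O=[N+]([O-])c1ccc([C:1]#[CH:8])cc1>>O=[N+]([O-])c1ccc([C:1]2=[CH:8][CH2:3][N:7]=[N:2]2)cc1` and the (trimethylsilyl)methyl member as `[CH2:3]=[N+:7]=[N-:2].C[Si](C)(C)C[C:1]#[CH:8]>>C[Si](C)(C)C[C:1]1=[CH:8][CH2:3][N:7]=[N:2]1`. Read the drawing with me. Two bonds form, C3-C8 and N2-C1, and a ring of five atoms closes, with C8-C1 and N7-N2 as its double bonds, while C3-N7 drops from double to single. Where does the changed group sit? Directly on C1, an atom that takes on a new bond.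

That leaves you with questions. What does this one change do to the barrier? What happens at N2-C1, the bond at the carbon that carries the group? What happens at C3-C8, the bond at the neighbouring carbon? And where do the charges go?

Before any energy, one convention: read every energy as electronic energy at ωB97M-V/def2-TZVP on geometries from B3LYP-D3(BJ)/def2-SVP in the gas phase unless the sentence names something else, and every barrier as measured from the separated molecules. How high is the barrier in each member? In the calculation, from the 4-nitrophenyl member to the (trimethylsilyl)methyl member the barrier in electronic energy above the separated molecules at ωB97M-V/def2-TZVP//B3LYP-D3(BJ)/def2-SVP in the gas phase goes up by 2.2 kcal/mol, from 14.9 kcal/mol to 17.1 kcal/mol.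

Now you look at the two transition states, and for those, by bond order is meant the Wiberg bond order in the IAO basis, by charge the IAO charge, at B3LYP-D3(BJ)/def2-SVP. How far along is each on its path? The transition state is early in both members. Start with N2-C1, the bond at the changed carbon. How long is it? N2-C1 at the transition state of the (trimethylsilyl)methyl member, 2.39 Å, is shorter than that bond at the transition state of the 4-nitrophenyl member, 2.58 Å. Then take C3-C8. How long is that one? C3-C8 at the transition state of the 4-nitrophenyl member, 2.15 Å, is shorter than that bond at the transition state of the (trimethylsilyl)methyl member, 2.23 Å. Which of the two new bonds has come further in the 4-nitrophenyl member? At the transition state of the 4-nitrophenyl member, C3-C8 is further along than N2-C1.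

What about the charges? Look at C3 and C1 to begin with. The two members are about the same in the charge on C3 and the charge on C1, all at the transition state. Now C8, bonded to C3 in the product: the charge on C8 at the transition state of the (trimethylsilyl)methyl member, -0.27 e, is more negative than that at the transition state of the 4-nitrophenyl member, -0.21 e.

Where does the step end? The reaction energy in electronic energy between the separate, relaxed molecules of the two sides at ωB97M-V/def2-TZVP//B3LYP-D3(BJ)/def2-SVP in the gas phase for the (trimethylsilyl)methyl member, -56.8 kcal/mol, is higher than that for the 4-nitrophenyl member, -58.1 kcal/mol. Hold a second pair of numbers beside the barriers you have: the barrier in electronic energy above the separated molecules at B3LYP-D3(BJ)/def2-SVP in the gas phase for the (trimethylsilyl)methyl member, 13.5 kcal/mol, is higher than that for the 4-nitrophenyl member, 10.3 kcal/mol.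

That leaves N2, the atom that bonds to C1. What does it carry? The charge on N2 at the transition state of the (trimethylsilyl)methyl member, -0.11 e, is more negative than that at the transition state of the 4-nitrophenyl member, -0.07 e. Does the barrier go along with that charge in this pair?

In this pair the lower barrier in electronic energy above the separated molecules at ωB97M-V/def2-TZVP//B3LYP-D3(BJ)/def2-SVP in the gas phase goes with the less negative charge on N2 at the transition state.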